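`C[C@@H:8]1[CH:1]=[C:3](OC(F)(F)F)[CH2:5][S:6]1(=O)=O`

C8 carries a methyl group and a hydrogen, and it stands between S6 and C1. C5 is a methylene end, with two hydrogens, bonded to S6 on one side and to C3 on the other. C3 carries the trifluoromethoxy group and is joined by the drawn double bond to C1, which holds one hydrogen. S6 bears two oxygens. The molecule is a five-membered cyclic sulfone, drawn with one stereocentre. That stereocentre is C8, and the two paths are drawn from the two configurations there: `C[C@@H:8]1[CH:1]=[C:3](OC(F)(F)F)[CH2:5][S:6]1(=O)=O` for the Z-alkene path and `C[C@H:8]1[CH:1]=[C:3](OC(F)(F)F)[CH2:5][S:6]1(=O)=O` for the E-alkene path. These are mirror images, and either enantiomer can take either path.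

Both paths change the same bonds. C8-S6 breaks and C5-S6 breaks, and sulfur dioxide leaves the ring as a separate molecule. C8-C1 rises to a double bond, C3-C5 rises to a double bond, and C1-C3 drops to a single bond. What remains of the ring is a diene with the trifluoromethoxy group on C3 and the methyl group on C8. The fork lies in the geometry about C8-C1 in that diene. The Z-alkene path is written `C[C@@H:8]1[CH:1]=[C:3](OC(F)(F)F)[CH2:5][S:6]1(=O)=O>>C/[CH:8]=[CH:1]\[C:3](OC(F)(F)F)=[CH2:5].O=[S:6]=O`, and the E-alkene path is written `C[C@H:8]1[CH:1]=[C:3](OC(F)(F)F)[CH2:5][S:6]1(=O)=O>>C/[CH:8]=[CH:1]/[C:3](OC(F)(F)F)=[CH2:5].O=[S:6]=O`.

A forecast from the structures alone would start at C8. The forecaster reasoned that C8 would rotate as it left the sulfur and that the sense of this rotation alone would separate the paths. The forecaster expected the methyl group to swing outward on the E-alkene path, where nothing should stand in its way. On the Z-alkene path that group was expected to swing inward toward C5 and its hydrogens. The forecaster reasoned that the inward methyl would meet those hydrogens at the moment of bond breaking. The forecaster thought that the trifluoromethoxy group on C3 would be too remote from C8 to distinguish the paths. The forecaster expected that the E-alkene path would have the lower barrier. It judged that the penalty for inward rotation would be moderate, since the contact would set a methyl group against hydrogen and against no heavy group.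

Energies are given in electronic energy at ωB97M-V/def2-TZVP//B3LYP-D3(BJ)/def2-SVP in the gas phase, unless something else is named, and a barrier is counted from the reactant at its lowest located minimum. The order of the two paths comes first: the blind forecast that the E-alkene path would have the lower barrier holds: the barrier in electronic energy above the reactant at its lowest located minimum at ωB97M-V/def2-TZVP//B3LYP-D3(BJ)/def2-SVP in the gas phase on the E-alkene path, 32.3 kcal/mol, is lower than that on the Z-alkene path, 37.5 kcal/mol. The blind forecast of 3.0 kcal/mol for the gap by which the E-alkene path would lie below the other, both barriers taken in electronic energy above the reactant at its lowest located minimum at ωB97M-V/def2-TZVP//B3LYP-D3(BJ)/def2-SVP in the gas phase, came out 2.2 kcal/mol too small. The E-alkene path is favoured over the Z-alkene path, of the paths computed, and the barrier in electronic energy above the reactant at its lowest located minimum at ωB97M-V/def2-TZVP//B3LYP-D3(BJ)/def2-SVP in the gas phase of the E-alkene path lies 5.2 kcal/mol below that of the Z-alkene path.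

The two transition states come next. The bond orders are of Wiberg's kind, in the IAO basis, at B3LYP-D3(BJ)/def2-SVP. Along the path, the transition state is central in both paths. On the progress of the breaking bonds, the two paths are about the same in the mean share of their change in bond order that the two breaking bonds have made, the share of its change in bond order that C8-S6 has made, the share of its change in bond order that C5-S6 has made and the synchronicity, all at the transition state.

The two sides of the reaction can be compared as well, with the diene and sulfur dioxide as separate molecules. Here the reaction energy in electronic energy between the separate, relaxed molecules of the two sides at ωB97M-V/def2-TZVP//B3LYP-D3(BJ)/def2-SVP in the gas phase on the E-alkene path, 14.2 kcal/mol, is lower than that on the Z-alkene path, 17.6 kcal/mol. For the method behind the geometries, the barrier in electronic energy above the reactant at its lowest located minimum at B3LYP-D3(BJ)/def2-SVP in the gas phase on the Z-alkene path, 22.4 kcal/mol, is higher than that on the E-alkene path, 18.8 kcal/mol.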